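`[CH:5]#[N+:3][CH2-:1].C[Se][CH:2]=[CH2:6]>>C[Se][C@H:2]1[CH2:1][N:3]=[CH:5][CH2:6]1`

`[CH:5]#[N+:3][CH2-:1].N#CC[CH:2]=[CH2:6]>>N#CC[C@@H:2]1[CH2:1][N:3]=[CH:5][CH2:6]1`

Taken from left to right as drawn, each of the two reactions is a 1,3-dipolar cycloaddition of a nitrile ylide to an alkene.

Both the methylseleno member and the cyanomethyl member have the same nitrile ylide on the left-hand side, `[CH:5]#[N+:3][CH2-:1]`, with N3 between C5 and the methylene carbon C1. Beside it stands an alkene with its double bond between C2 and C6, and C6 is a terminal methylene carbon. The right-hand side of each reaction is one five-membered ring with a carbon-nitrogen double bond. Two bonds form, C5-C6 and C1-C2, and no bond is lost. C6-C2 drops to a single bond, and the triple bond of the ylide stands as the double bond of the ring. The changed group is the one on C2, an atom whose bonds change, on both sides: a methylseleno group, bonded through selenium, in the methylseleno member, and a cyanomethyl group, bonded through its methylene carbon, in the cyanomethyl member, whose cyano group lies one atom further off.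

Lower means more negative or less positive, and a lower member is named only where the two differ by more than 1.0 kcal/mol; what is compared throughout is the electronic reaction energy at B3LYP-D3(BJ)/def2-SVP; the same structures, those optimised in the gas phase, are used in both media; either member's reaction energy is a difference between the separate, relaxed molecules of the two sides: right-hand side less left-hand side.

The reaction energies in the gas phase are -70.4 kcal/mol (the methylseleno member) and -71.3 kcal/mol (the cyanomethyl member); the two differ by 0.9 kcal/mol: too close to call.

In a conductor-like polarizable continuum model of acetonitrile, -69.9 kcal/mol is computed as the reaction energy of the methylseleno member, -71.3 kcal/mol as that of the cyanomethyl member: the cyanomethyl member is lower in reaction energy by 1.4 kcal/mol.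

Subtracting the methylseleno member's reaction energy from the cyanomethyl member's gives the energy of a formal exchange: the cyanomethyl member's reaction forwards, the methylseleno member's backwards.

Putting the conductor-like model of acetonitrile in place of the gas phase shifts the methylseleno member's reaction energy by +0.5 kcal/mol and the cyanomethyl member's by 0.0 kcal/mol: the difference goes from -0.9 kcal/mol to -1.4 kcal/mol, a change of 0.5 kcal/mol.

In this class, where 328 pairs of 315 reactions are counted, a pair's difference changes by a median of 0.4 kcal/mol, against 0.5 kcal/mol for a reaction energy alone, both as sizes; in eight pairs out of ten the change is 0.7 kcal/mol or less; a lower member can be named in the gas phase in 225 pairs: in the conductor-like model of acetonitrile the same member is lower in 216, the other in none, and the call is too close in 9; the pairs counted for the class include this pair.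

For one more pair from the class, carry the difference in the gas phase over unchanged; eight times out of ten the difference in the conductor-like model of acetonitrile lies within 0.7 kcal/mol of that; the ranking is kept in 216 of 225 ranked pairs; a difference changes by 0.4 kcal/mol in the median, a reaction energy on its own shifts by 0.5 kcal/mol: more, though not twice as much; the 0.7 kcal/mol reflects how the differences scatter, not how accurate the continuum model is.

This pair: a change of 0.5 kcal/mol in the difference, within the 0.7 kcal/mol that covers eight pairs in ten; the call is too close in the gas phase; in the conductor-like model of acetonitrile the lower reaction energy belongs to the cyanomethyl member.

How often such an estimate holds was counted on some computed cases of the class; for further cases it may hold less often.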